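As drawn in `[CH:1]#[N+:7][O-:8].COc1ccc(C[C:5]#[CH:2])cc1>>COc1ccc(C[c:5]2[cH:1][n:7][o:8][cH:2]2)cc1`, C1 carries one hydrogen and is triple-bonded to N7, N7 bears the formal positive charge and O8 the formal negative one; on the other partner, C2 carries one hydrogen and C5 a methylene group leading to a para-methoxyphenyl ring. The step drawn here, read from left to right, is a 1,3-dipolar cycloaddition of a nitrile oxide to an alkyne. The left side is two molecules: a nitrile oxide with hydrogen as the sole substituent on its carbon, and a terminal alkyne whose methylene links the triple bond to the benzene ring, with the methoxy group opposite that link. The right side is one molecule, an isoxazole: a five-membered ring with nitrogen and oxygen adjacent and three carbons. Two bonds are new: C1-C5 joins the nitrile oxide carbon to the alkyne carbon bearing the methylene, and O8-C2 joins the oxygen to the alkyne carbon bearing hydrogen. No bond is gone outright. C1-N7 is triple on the left and a ring bond on the right, as is C5-C2. N7 and O8 carry no formal charge in the product. There, C5 stands between C1 and C2, and O8 between N7 and C2. The geometries come from B3LYP-D3(BJ)/def2-SVP and stay the same at both levels; electronic energies in the gas phase are used throughout; each reaction energy is taken between the separate, relaxed molecules of the two sides. This step's reaction energy is -76.5 kcal/mol at B3LYP/def2-SVP and -81.3 kcal/mol at B3LYP-D3(BJ)/def2-SVP; that is a shift of -4.8 kcal/mol. Over 231 counted steps of this class, the shift has its median at -7.0 kcal/mol; -8.5 kcal/mol to -5.4 kcal/mol holds eight of ten; among those counted, this step lies over that span. With a further step of this class in hand, take 7.0 kcal/mol off the value at B3LYP/def2-SVP, and the result estimates its reaction energy at B3LYP-D3(BJ)/def2-SVP, give or take 1.6 kcal/mol, that span's farthest reach from its median; the margin tells how well the one level can stand in for the other in this class, not how accurate either is. Applied to this step, the rule turns -76.5 kcal/mol into -83.5 kcal/mol (less 7.0 kcal/mol); the calculation at B3LYP-D3(BJ)/def2-SVP has -81.3 kcal/mol; the difference, 2.2 kcal/mol, is outside the margin.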